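What does this rearrangement do to its atoms, and how do I carry the correction of its barrier over to a further step of the same kind?

Read the groups off the drawing, `C=[C:8]([CH:5]=O)/[C:7](C)=[CH:2]\N>>C=[C:8]=[C:7](C)[C@@H:2](N)[CH:5]=O`: the reactant carries a formyl group on C8, a methyl group on C7 and an amino group on C2. The steps classed with this one are steps that start from one molecule, taken from two public data sets and computed anew; they share one pattern of bonds with it: a carbon-carbon bond forms, a carbon-carbon bond breaks, a carbon-carbon single bond becomes a double bond and a carbon-carbon double bond becomes a single bond. The class takes in which changing bonds share an atom and leaves out all else in a structure; in size the members go up to 10 non-hydrogen atoms.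

The reactant is a conjugated diene. Its chain runs from a terminal methylene group through C8 and C7 to C2, with a double bond from the methylene carbon to C8, a single bond C8-C7 and a double bond C7-C2. C5 is the aldehyde carbon: it bears a hydrogen and a doubly bonded oxygen, and its one bond to the chain goes to C8. C2 bears a hydrogen beside its amino group.

In the step the formyl group changes its place on the chain. C8-C5 breaks and C5-C2 forms. C8-C7 rises to a double bond and C7-C2 drops to a single bond. At the saddle point the reacting atoms C5, C8, C7 and C2 form a ring of four atoms. New in the product is an allene unit, with the methylene carbon, C8 and C7 joined by two double bonds in a row, and C2 is now a stereocentre bearing the amino group, a hydrogen, C7 and the formyl group.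

B3LYP-D3(BJ)/def2-SVP, gas phase, for energies, geometries and harmonic frequencies alike; in this class one molecule passes through the saddle point, and both barriers count from the minimum at the reactant end of the path. A barrier with zero-point energy is the electronic barrier plus the change in the energy that vibrations retain at absolute zero. This step's barrier goes from 80.2 kcal/mol in electronic energy to 77.1 kcal/mol with zero-point energy: by -3.1 kcal/mol. The class is counted over 812 steps: their median correction is -2.6 kcal/mol, and four in five of them fall between -3.5 kcal/mol and -1.4 kcal/mol; the step told here lies inside that range. For a further step of the class: its electronic barrier less 2.6 kcal/mol, margin 1.2 kcal/mol: enough in at least four of five counted steps. Applied here the rule yields 77.6 kcal/mol, the calculation 77.1 kcal/mol; that leaves 0.5 kcal/mol, which is inside the margin.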